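`O=[C:1]1[CH:7]=[CH:8][C@H:5]1c1ccncc1`

Start at the carbons that carry the substituents. C1 bears the carbonyl oxygen, and C5 bears a hydrogen and a pyridine ring, attached through the ring carbon opposite the nitrogen. C7 and C8, the two carbons of the drawn double bond, carry one hydrogen each. C1 is bonded to C7 and to C5, and C5 is bonded to C8. The drawn reactant therefore holds a four-membered ring of carbon atoms.

The step as drawn is `O=[C:1]1[CH:7]=[CH:8][C@H:5]1c1ccncc1>>O=[C:1]=[CH:7]/[CH:8]=[CH:5]/c1ccncc1`. 

As drawn, from left to right, this step is an electrocyclic ring opening of a cyclobutenone to a vinylketene.

Reading across the arrow, C1-C5 breaks and the ring opens. C1-C7 rises to a double bond, so that C1 carries two double bonds, one to oxygen and one to C7. C8-C5 rises to a double bond, and C7-C8 drops to a single bond. The oxygen stays on C1 and the pyridine ring stays on C5, now at the two ends of an open chain. Open from the drawing alone are how C1-C5 stretches, where the transition state lies and how high it stands.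

The path comes next. Energies are given in electronic energy at B3LYP-D3(BJ)/def2-SVP in the gas phase and a barrier is counted from the minimum at the reactant end of the path, unless something else is named. By bond order is meant the Wiberg bond order in the IAO basis, by charge the IAO charge. The path runs in one stage.

The bond to look at is C1-C5. How long is it on the climb, and what bond order does it keep? 23% into the stretch of the path in which the bonds change, the electronic energy at B3LYP-D3(BJ)/def2-SVP in the gas phase stands at 10.2 kcal/mol above the minimum at the reactant end of the path; C1-C5 is 1.81 Å long (bond order 0.74).

At what point of the path is C1-C5 half changed? C1-C5 is half changed at 54% of the stretch of the path in which the bonds change.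

Where does the transition state lie? 58% of that stretch lies before the transition state. What does C1-C5 look like there? 58% into the stretch of the path in which the bonds change, the electronic energy at B3LYP-D3(BJ)/def2-SVP in the gas phase stands at 18.5 kcal/mol above the minimum at the reactant end of the path; C1-C5 is 2.11 Å long (bond order 0.41).

How far has the bond change come at that transition state? Judged by how far the bond change has come at the transition state, 56% (under 40% early, over 60% late), the transition state is central; the per cent of the stretch says where it lies on the way, which is another measure.

How high does it stand? The calculation finds a barrier of 18.5 kcal/mol at B3LYP-D3(BJ)/def2-SVP in the gas phase, in electronic energy, above the minimum at the reactant end of the path. Beside it stands a barrier of 23.2 kcal/mol at ωB97M-V/def2-TZVP//B3LYP-D3(BJ)/def2-SVP in the gas phase, in electronic energy, above the minimum at the reactant end of the path.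

The bond to look at on the descent is again C1-C5. 95% into the stretch of the path in which the bonds change, the electronic energy at B3LYP-D3(BJ)/def2-SVP in the gas phase stands at 8.5 kcal/mol above the minimum at the reactant end of the path; C1-C5 is 2.43 Å long (bond order 0.11). From the point at 95% of that stretch the energy has 18.0 kcal/mol yet to fall to the minimum at the product end of the path. The step comes out with a -9.5 kcal/mol reaction energy at B3LYP-D3(BJ)/def2-SVP in the gas phase, in electronic energy, between the minima at the two ends of the path.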